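Note to self on what "the barrier" means for this one step: `N#C[C:7]1=[CH:9][CH:2]=[CH:8]CC1.CN(C)C(=O)[C:5]#[CH:3]>>CN(C)C(=O)[C:5]1=[CH:3][C@@H:8]2CC[C@@:7]1(C#N)[CH:9]=[CH:2]2`.

Groups on the reacting atoms come first. In the ring of `N#C[C:7]1=[CH:9][CH:2]=[CH:8]CC1`, the cyano group sits on C7, which bears no hydrogen. C9, C2 and C8 each carry a hydrogen. Two methylene groups link C8 back to C7, and that closes a six-membered ring. In `[CH:3]#[C:5]C(=O)N(C)C`, the dimethylamide group sits through its carbonyl carbon on C5, and C3 carries a hydrogen.

Now the bonds that have to change. C7-C5 forms and C8-C3 forms, so the carbon with the cyano group ends up bonded to the carbon with the amide group. C7-C9 drops to a single bond, C2-C8 drops to a single bond, C3-C5 drops from a triple to a double bond, and C9-C2 rises to a double bond. The reacting atoms C7, C9, C2, C8, C3 and C5 form a ring of six atoms at the transition state.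

As drawn, from left to right, this step is a Diels-Alder reaction with an alkyne as the dienophile. Turning an acyl group about its bond to the alkyne carbon can give more than one saddle point, and only one of them is given here, so its barrier is not shown to be the lowest; a check of eight reactions of amide, aldehyde, trifluoromethyl ketone and diester alkynes (b3lyp-d3bj with def2-svp, up to five starts each) found two to four, the two lowest about the same in height on six, close on two.

Questions to keep open: how high is this saddle point, from which starting point is that height counted, and what happens to it when the level of theory changes? Where does the step end up?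

A convention comes before any energy: unless the sentence names something else, read every energy as electronic energy at ωB97M-V/def2-TZVP on geometries from B3LYP-D3(BJ)/def2-SVP in the gas phase and every barrier as measured from the separated molecules. The calculation gives this step a barrier of 17.4 kcal/mol in electronic energy above the separated molecules at ωB97M-V/def2-TZVP//B3LYP-D3(BJ)/def2-SVP in the gas phase.

The same saddle point also carries a barrier of 27.0 kcal/mol in electronic energy above the complex of the two partners at ωB97M-V/def2-TZVP//B3LYP-D3(BJ)/def2-SVP in the gas phase. Counted from the complex of the two partners the barrier in electronic energy at B3LYP-D3(BJ)/def2-SVP in the gas phase is 12.4 kcal/mol higher than counted from the separated molecules. The depth of the complex is no sharp number here: in a double-zeta basis close partners borrow each other's basis functions, and that lowers both the complex and the transition state by a few kcal/mol against the separated molecules.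

Next question: what does the height do when the structures stay put and the method and basis set are swapped?

Keeping the structures of the saddle point and of the minima on both sides as B3LYP-D3(BJ)/def2-SVP gave them, the barrier in electronic energy above the separated molecules in the gas phase is 9.8 kcal/mol at B3LYP-D3(BJ)/def2-SVP, 17.8 kcal/mol at ωB97X-D/6-311+G(d,p), 15.1 kcal/mol at ωB97X-D/def2-SVP and 17.4 kcal/mol at ωB97M-V/def2-TZVP.

Now the two shifts, each against the level that made the geometries. Going from B3LYP-D3(BJ)/def2-SVP to ωB97X-D/def2-SVP//B3LYP-D3(BJ)/def2-SVP, in electronic energy in the gas phase, raises the barrier, counted from the separated molecules, by 5.3 kcal/mol. Going from B3LYP-D3(BJ)/def2-SVP to ωB97X-D/6-311+G(d,p)//B3LYP-D3(BJ)/def2-SVP, in electronic energy in the gas phase, raises the barrier, counted from the separated molecules, by 8.0 kcal/mol.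

Last comes the end of the path, the bicyclic product `CN(C)C(=O)C1=C[C@H]2C=C[C@]1(C#N)CC2`. The step has a -35.3 kcal/mol reaction energy in electronic energy between the minima at the two ends of the path at B3LYP-D3(BJ)/def2-SVP in the gas phase. The step shows a -40.2 kcal/mol reaction energy in electronic energy between the minima at the two ends of the path at ωB97M-V/def2-TZVP//B3LYP-D3(BJ)/def2-SVP in the gas phase.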